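At the saddle point the reacting atoms form a ring of four atoms, and the case is best approached from the atoms that make it up. In the reactant `[H]/N=C1\[C-:9](C)[C@@H:1](C)[N+:8]1=C`, C1 carries a hydrogen and a methyl group and is bonded both to N8 and to C9. N8 bears a formal positive charge and an exocyclic methylene group; C9 bears a formal negative charge and a methyl group. The remaining ring carbon, which holds the imine nitrogen, links C9 back to N8.

The product `[H]/N=C(\[C:9](C)=[CH:1]/C)[N:8]=C` is an open chain. To reach it from the reactant, C1-N8 breaks, and C9-C1 rises to a double bond. Both formal charges are gone in the drawn product, and N8 remains attached to the imine carbon and to its methylene group. The whole change is written as `[H]/N=C1\[C-:9](C)[C@@H:1](C)[N+:8]1=C>>[H]/N=C(\[C:9](C)=[CH:1]/C)[N:8]=C`.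

The structures say which bonds change; they do not say what the opening costs. How high is the barrier, and how does that figure move when the level is changed while the structures are kept? In what follows, energies are given in electronic energy at B3LYP-D3(BJ)/def2-SVP in the gas phase, unless something else is named, and a barrier is counted from the minimum at the reactant end of the path.

For the opening of the ring the calculation gives a barrier of 15.5 kcal/mol in electronic energy above the minimum at the reactant end of the path at B3LYP-D3(BJ)/def2-SVP in the gas phase. For the other side of the path it gives a reaction energy of -33.7 kcal/mol in electronic energy between the minima at the two ends of the path at B3LYP-D3(BJ)/def2-SVP in the gas phase.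

Two further levels were applied as single points to the saddle point and to the minima on both sides, each kept as optimised. What does each of them return for the same step?

The first of the two yields a barrier of 17.6 kcal/mol in electronic energy above the minimum at the reactant end of the path at M06-2X/def2-TZVP//B3LYP-D3(BJ)/def2-SVP in the gas phase. Set against the geometry's own level, in electronic energy in the gas phase, the change from B3LYP-D3(BJ)/def2-SVP to M06-2X/def2-TZVP//B3LYP-D3(BJ)/def2-SVP raises the barrier, counted from the minimum at the reactant end of the path, by 2.1 kcal/mol. The companion figure from this calculation is a reaction energy of -35.5 kcal/mol in electronic energy between the minima at the two ends of the path at M06-2X/def2-TZVP//B3LYP-D3(BJ)/def2-SVP in the gas phase.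

The second of the two yields a barrier of 16.3 kcal/mol in electronic energy above the minimum at the reactant end of the path at ωB97M-V/def2-TZVP//B3LYP-D3(BJ)/def2-SVP in the gas phase, and the calculation pairs it with a reaction energy of -36.8 kcal/mol in electronic energy between the minima at the two ends of the path at ωB97M-V/def2-TZVP//B3LYP-D3(BJ)/def2-SVP in the gas phase. What is shown concerns these three levels and this one saddle point only. As for the last comparison, in electronic energy in the gas phase, the change from B3LYP-D3(BJ)/def2-SVP to ωB97M-V/def2-TZVP//B3LYP-D3(BJ)/def2-SVP moves the barrier, counted from the minimum at the reactant end of the path, by 0.9 kcal/mol, which counts as about the same.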